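The forecaster could see the two drawn structures and the bonds that change; it could see no energy, no length and no bond order of the calculation. The reactant is `[H]/[O+]=C(/O)[C@H:7]1[C-:9]=[C:3]1C`. Its ring has three carbon atoms, C7, C9 and C3. C9 bears a formal negative charge, C3 bears a methyl group, and C7 bears the carbon of the protonated acid group, whose oxygen carries the formal positive charge. The product is `C[C:3]#[C:9][CH:7]=C(O)O`, an open chain without formal charges.

What has to happen? C7-C3 breaks, and the ring is gone. In the product C3 and C9 are drawn with a triple bond, and C7 is drawn with a double bond to the carbon that holds the two hydroxyl groups; that carbon's double bond to the formerly charged oxygen has dropped to a single bond.

How high would the climb be? The forecaster reasoned that the lone pair on C9 would push toward C3 while the pair of the breaking bond would stay on C7 and flow toward the cationic carbon. It reasoned that opening the ring and cancelling the two charges in the same step should release much energy. The forecaster thought that the breaking bond would already be polarised and that the lone pair would already be lined up with it. A small barrier was therefore expected.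

Where would the saddle point lie? The forecaster concluded that the transition state should come early on the path, and it expected C7-C3 to be stretched by a limited amount there.

Now the computed geometry. The optimised structures have C7-C3 measuring 1.52 Å at the reactant end of the path and C7-C3 measuring 1.91 Å at the transition state. The forecast of 1.92 Å for C7-C3 is 0.01 Å longer than the calculated value and counts as a hit.

How is the energy counted? Throughout, barriers are counted from the minimum at the reactant end of the path; unless something else is named they are given in electronic energy, in the gas phase, at M06-2X/def2-TZVP//B3LYP-D3(BJ)/def2-SVP. For the ring opening the calculation finds a barrier in electronic energy above the minimum at the reactant end of the path at M06-2X/def2-TZVP//B3LYP-D3(BJ)/def2-SVP in the gas phase that comes to 6.9 kcal/mol. On that height, the blind forecast of 5.0 kcal/mol for the barrier in electronic energy above the minimum at the reactant end of the path at M06-2X/def2-TZVP//B3LYP-D3(BJ)/def2-SVP in the gas phase lies 1.9 kcal/mol under the calculated value and counts as a hit. Beyond the saddle point lies the open chain, with a reaction energy of -46.7 kcal/mol in electronic energy between the minima at the two ends of the path at M06-2X/def2-TZVP//B3LYP-D3(BJ)/def2-SVP in the gas phase.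

How does the path run between the two ends? According to the calculation, the path runs in two stages through a single transition state, with no minimum between them.

How far have the bonds come at the top? A word on definitions is needed here: charges are IAO charges and bond orders are Wiberg bond orders in the IAO basis, at B3LYP-D3(BJ)/def2-SVP. The three reacting atoms show a bond order of 0.37 for C7-C3 at the transition state, a bond order of 2.28 for C9-C3 and a bond order of 0.85 for C7-C9. In terms of progress, C7-C3 stands at 59% of its change in bond order. As to the place of the saddle point on the path, the blind forecast that the transition state would be early does not hold: the transition state is central.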